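`Cl[C:1](=[CH2:3])[CH:6]=[O:4].CCO[CH:2]=[CH2:7]`

Six atoms make up the ring in which the bonds change: C1, C3, C7, C2, O4 and C6. In the chloro member, `C=C(Cl)C=O` meets `C=COCC`, and the whole step is `Cl[C:1](=[CH2:3])[CH:6]=[O:4].CCO[CH:2]=[CH2:7]>>CCO[C@H:2]1[O:4][CH:6]=[C:1](Cl)[CH2:3][CH2:7]1`. Two bonds form, C3-C7 and O4-C2, and these close the ring. C3-C1 drops to a single bond, C1-C6 rises to a double bond, and both C6-O4 and C7-C2 drop to single bonds. At the transition state these six reacting atoms form the ring, endo in both members.

The fluoro member starts from `[CH2:3]=[C:1](F)[CH:6]=[O:4]` with the same partner, and the two reactions differ in one group alone: fluorine stands where chlorine stood. That group sits on C1, an atom of the ring. C1 forms no new bond of its own, although two of the bonds that change meet there. It is also joined directly to C3, one end of the new bond C3-C7.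

What does this exchange do to the barrier? Does it touch the new bond at C3, or the other one, at O4? Does the charge at C3 respond, and where does each step end?

One convention applies throughout: barriers are counted from the separated molecules; unless something else is named they are given in electronic energy, in the gas phase, at ωB97M-V/def2-TZVP//B3LYP-D3(BJ)/def2-SVP. On the barrier, going from the chloro member to the fluoro member raises the barrier in electronic energy above the separated molecules at ωB97M-V/def2-TZVP//B3LYP-D3(BJ)/def2-SVP in the gas phase by 4.2 kcal/mol, from 15.6 kcal/mol to 19.8 kcal/mol.

The transition states come next, and for these by bond order is meant the Wiberg bond order in the IAO basis, by charge the IAO charge, at B3LYP-D3(BJ)/def2-SVP. In the calculation, the transition state is early in both members. How do the two new bonds stand against each other within each member? At the transition state of the chloro member, O4-C2 is less advanced than C3-C7, and C3-C7 is further along than O4-C2 at the transition state of the fluoro member. Setting the pair side by side, the two members are about the same in the share of its change in bond order that C3-C7 has made, the share of its change in bond order that O4-C2 has made, the charge on O4, the charge on C7 and the charge on C2, all at the transition state.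

One reacting atom is still open: C3, the neighbour of the atom that carries the group. Here the charge on C3 at the transition state of the chloro member, -0.21 e, is more positive than that at the transition state of the fluoro member, -0.24 e.

Where does each step end? Both products carry the group on C1, now part of the double bond to C6, in a six-membered ring that holds O4. The reaction energy in electronic energy between the separate, relaxed molecules of the two sides at ωB97M-V/def2-TZVP//B3LYP-D3(BJ)/def2-SVP in the gas phase for the chloro member, -36.5 kcal/mol, is lower than that for the fluoro member, -33.2 kcal/mol.

One further pair of barriers closes the comparison. The barrier in electronic energy above the separated molecules at B3LYP-D3(BJ)/def2-SVP in the gas phase for the chloro member, 8.2 kcal/mol, is lower than that for the fluoro member, 11.7 kcal/mol.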